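On the board we have one step: `CC(=O)Oc1cc[c:4](-[c:6]2[n:9][o:5][c:8](=O)[o:7]2)o1>>CC(=O)Oc1cc[c:4]([N:9]=[C:6]=[O:7])o1.O=[C:8]=[O:5]`.

The forecaster thought of a ring coming apart in one motion. As drawn, from left to right, this step is a loss of carbon dioxide from a dioxazolone to an isocyanate (the Lossen type).

Let us read the left side slowly. The five-membered ring runs C6, N9, O5, C8, O7 and back to C6, and C8 also carries a carbonyl oxygen outside the ring. C6 is joined to C4 of the furan ring, and the ester group sits on the other carbon next to the furan oxygen. Now we read the right side. C4 sits on N9, C6 stands between N9 and O7, and C8 leaves with O5 as carbon dioxide. On the drawing, C4-N9 forms while C4-C6, N9-O5 and C8-O7 break.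

What would somebody with only these structures say? The forecaster reasoned that N9-O5 would be the weakest bond in the ring and would lead the motion. The forecaster expected a long N9-O5 at the saddle point. C8-O7 was thought to be stiffer and to cleave in response, so it should be stretched only moderately. The forecaster judged that one concerted motion would avoid a free nitrene and that the ring should open on heating short of extreme conditions. The forecaster inferred a free-energy barrier from those two points. The forecaster pictured two ring bonds partly broken and the new carbon-nitrogen bond barely begun, so the saddle should sit roughly midway along the path.

Now we turn to the calculation. The setting, unless another is named: free energy (harmonic, 1 atm), M06-2X/def2-TZVP//B3LYP-D3(BJ)/def2-SVP, the gas phase, with a barrier measured from the minimum at the reactant end of the path.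

How high is the climb? In the calculation we meet a barrier that comes to 43.4 kcal/mol above the minimum at the reactant end of the path, in free energy (harmonic, 1 atm) at M06-2X/def2-TZVP//B3LYP-D3(BJ)/def2-SVP in the gas phase. The blind forecast of 33.0 kcal/mol for the barrier in free energy (harmonic, 1 atm) above the minimum at the reactant end of the path at M06-2X/def2-TZVP//B3LYP-D3(BJ)/def2-SVP in the gas phase came out 10.4 kcal/mol too low. Across the whole step we write down a -49.9 kcal/mol reaction energy between the minima at the two ends of the path, in free energy (harmonic, 1 atm) at M06-2X/def2-TZVP//B3LYP-D3(BJ)/def2-SVP in the gas phase.

Next we look at the ring at the saddle point. We begin with N9-O5 at 1.41 Å at the reactant end of the path and arrive at N9-O5 at 1.95 Å at the transition state. The forecast of 1.85 Å for N9-O5 came out 0.10 Å too short, which counts as a hit.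

The partner bond in the ring goes from C8-O7 at 1.38 Å at the reactant end of the path to C8-O7 at 1.96 Å at the transition state. The forecast of 1.55 Å for C8-O7 came out 0.41 Å too short.

Then we go to the carbon that moves. The optimised structure starts with C4-C6 at 1.44 Å at the reactant end of the path and reaches C4-C6 at 1.48 Å at the transition state, beside C4-N9 at 2.07 Å. The new bond ends with C4-N9 at 1.36 Å at the product end of the path.

We need a common measure for all of these bonds. Bond orders are Wiberg bond orders in the IAO basis and charges are IAO charges, at B3LYP-D3(BJ)/def2-SVP.

On that measure the saddle point has an N9-O5 bond order of 0.35 at the transition state and a C8-O7 bond order of 0.30. At the moving carbon we read a C4-N9 bond order of 0.23 and a C4-C6 bond order of 0.90. Two of the bonds that remain in the fragments carry a C6-O7 bond order of 1.43 and an O5-C8 bond order of 1.61.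

The two ring oxygens deserve a look as well. O5 goes from a charge of -0.21 e on O5 at the reactant end of the path to a charge of -0.33 e on O5 at the transition state, and O7 goes from a charge of -0.29 e on O7 at the reactant end of the path to a charge of -0.44 e on O7 at the transition state.

How far has each bond come? N9-O5 has covered 65% of the way to its product bond order, and C8-O7 has covered 69% of the way to its product bond order. At the moving carbon, C4-N9 has covered 19% of the way to its product bond order, and C4-C6 has covered 18% of the way to its product bond order. On average the four forming and breaking bonds stand at 43% of their change in bond order. The blind forecast that the transition state would be central holds: this is a central transition state.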